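At the reactant end of the path, before any bond has started to change, there is a single molecule: a ring of five carbon atoms that carries one ketone group. The step as drawn runs `COC(=O)[C:8]1=[C:5](c2ccc(Cl)cc2)[CH2:1][C:4](=[O:9])[CH2:7]1>>COC(=O)[C:8]([C:5](c1ccc(Cl)cc1)=[CH2:1])=[CH2:7].[C-:4]#[O+:9]`.

The step drawn here, read from left to right, is a cheletropic loss of carbon monoxide from a cyclic ketone to a diene.

What does the ring look like? The ketone carbon C4 bears O9 through a double bond and is joined to two methylene carbons, C1 and C7. C1 is joined to C5, and C7 is joined to C8. C5 and C8 are linked by the one carbon-carbon double bond of the ring. So the ketone carbon stands between two methylene groups, and each of those methylene groups is attached to one alkene carbon.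

What stands on the reacting atoms? C5 bears a para-chlorophenyl group. C8 bears a methyl ester group, attached through its carbonyl carbon. The two alkene carbons therefore carry one substituent each, and the two substituents differ. C1 and C7 each carry two hydrogens. C4 carries O9 and its two ring neighbours. C1 stands next to the aryl-bearing C5, and C7 stands next to the ester-bearing C8.

Which bonds break? Two do: C1-C4 breaks and C7-C4 breaks. Each is a single bond between the ketone carbon and a methylene carbon. With both gone, C4 and O9 leave the ring as carbon monoxide. No bond forms between atoms that were apart in the reactant.

What happens to the bonds that remain? C1-C5 rises to a double bond. C8-C7 rises to a double bond. C5-C8 drops to a single bond. C4-O9 is drawn double in the ketone and triple in carbon monoxide.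

What remains of the ring? The four carbons C1, C5, C8 and C7 now make up an open diene. Its methylene ends are C1 and C7, the para-chlorophenyl group stays on C5, and the methyl ester group stays on C8. One molecule has become two: this diene and carbon monoxide.

How far a bond has come means the share that it has made of its change in Wiberg bond order between the path's two ends; energies are electronic, at B3LYP-D3(BJ)/def2-SVP, in the gas phase, counted from the minimum at the reactant end of the path. The barrier comes to 54.1 kcal/mol, the reaction energy to +28.8 kcal/mol. The saddle point has C1-C4 at 2.18 Å (bond order 0.37) and C7-C4 at 2.09 Å (bond order 0.42). 60%: so far, on the mean, the two breaking bonds have come at the saddle point; over 333 steps of the class, computed alike, the median is 58%, and the middle eight tenths run from 56% to 60%: this step lies at the upper edge of that span, within a point of its end. Halved at the median of their reaction energies, +28.4 kcal/mol, these steps show a median of 57% at the saddle points of the less uphill half and of 58% in the other half: within a point of each other: in this class the two halves do not part; this step is of the more uphill half. Three classes computed alike, in the order of their median reaction energies, each with that median and with the median of how far the bonds have come at its saddle points: 78 steps of the kind a Diels-Alder reaction with an alkyne as the dienophile: -54.9 kcal/mol, 29%; 2,117 steps of the kind a Claisen-type [3,3]-sigmatropic rearrangement of an allyl vinyl or allyl aryl ether, sulfide or amine: -16.3 kcal/mol, 44%; this step's own class, 333 steps: +28.4 kcal/mol, 58%. In this step's class the bonds have come within 2 points of the class's median in eight of ten or more of the steps: so much to allow for on a next step of the class. With the geometries unchanged, a better level, ωB97M-V/def2-TZVP, gives this step a reaction energy of +23.5 kcal/mol. At ωB97M-V/def2-TZVP the median reaction energy for this step's class would be about +24 kcal/mol in place of +28.4 kcal/mol.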